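What sits on the reacting atoms, straight off the drawing: `C1C[C@H:5]([C:3]#[N:1])O1>>C1C[C@H:5]([N+:1]#[C-:3])O1`. What changes in this step is this: a carbon-nitrogen bond forms and a carbon-carbon bond breaks; the class of this step holds steps that start from one molecule, taken from two public data sets and computed anew, that share one pattern of such changes with it. In the steps of one class the same bonds change and the same ones share an atom; the members have at most 10 non-hydrogen atoms.

The reactant `[N:1]#[C:3][C@H:5]1CCO1` is an oxetane with a cyano group on the ring. Its ring has four members, one oxygen and three carbons. C5 is the ring carbon bonded to that oxygen, and its other ring neighbour is a methylene, which is bonded to a second methylene, and that one closes back onto the oxygen. Beyond its two ring bonds, C5 carries one hydrogen and the cyano group, which makes it a stereocentre as drawn. In the cyano group, C3 is singly bonded to C5 and triply bonded to N1. N1 is the terminal atom, with no other neighbour, and neither atom carries a formal charge. Both changes happen at C5: C3-C5 breaks and N1-C5 forms in the same step. The two-atom unit is attached through its other end now, with C5 bound to nitrogen in place of carbon. The product `[C-:3]#[N+:1][C@H:5]1CCO1` is the isocyanide: N1 bears C5 and a formal plus charge, and C3 is the terminal atom, with a formal minus charge.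

On geometries from B3LYP-D3(BJ)/def2-SVP throughout: electronic energies in the gas phase, with barriers from the minimum at the reactant end of the path. Between M06-2X/def2-TZVP and ωB97M-V/def2-TZVP this step's barrier moves by -1.0 kcal/mol: from 53.7 kcal/mol to 52.7 kcal/mol. Its class, 297 steps computed alike, has a median of -0.6 kcal/mol for that change, with eight of ten from -1.4 kcal/mol to +2.3 kcal/mol: this step lies inside that span. The class moves by -0.6 kcal/mol in the median, by less than its allowance; on a single step the median may help or not; for a next step computed alike expect the barrier at ωB97M-V/def2-TZVP within 2.9 kcal/mol of its barrier at M06-2X/def2-TZVP plus the class's median: the sum lay that near in eight of ten or more of the steps counted. This step's own barriers, 53.7 kcal/mol at M06-2X/def2-TZVP and 52.7 kcal/mol at ωB97M-V/def2-TZVP, differ by 1.0 kcal/mol; adding the median gives 53.1 kcal/mol and leaves 0.4 kcal/mol: within the allowance. This step is one of the 297 steps counted.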